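`CCC/[N:5]=[CH:8]/[N:1](C)[C:3](C)=O`

The bonds to be made and broken, C3-N5 and C3-N1 respectively, belong to the reaction `CCC/[N:5]=[CH:8]/[N:1](C)[C:3](C)=O>>CCC[N:5](/[CH:8]=[N:1]/C)[C:3](C)=O`. As drawn, from left to right, this step is a 1,3-shift of an acyl group between the two nitrogens of an amidine. The reactant is an open-chain amidine whose central carbon, C8, bears one hydrogen. N5 carries a propyl group and is double-bonded to C8. N1 is single-bonded to C8 and carries two further groups: a methyl group and an acetyl group, attached through its carbonyl carbon C3, which also bears a methyl group and the carbonyl oxygen. In the step, C3 passes from N1 to N5: C3-N5 forms and C3-N1 breaks. N1-C8 rises to a double bond, and C8-N5 drops to a single bond. In the product, N5 is an amide nitrogen with three carbon neighbours, the propyl carbon, C3 and C8, all joined by single bonds. N1 in the product has two neighbours, C8 and its methyl carbon. A barrier is counted from the reactant at its lowest located minimum; the level is B3LYP-D3(BJ)/def2-SVP throughout, and the kind of energy is electronic; no structure was relaxed in a solvent model: each such model acts on the gas-phase geometries as they are. In the gas phase this step's barrier is 39.5 kcal/mol; in a conductor-like polarizable continuum model of toluene it is 38.5 kcal/mol; the shift with the change of medium is -1.0 kcal/mol. Among the steps counted for the class, 86 in all, the shift of the barrier has -1.1 kcal/mol as its median and -2.0 kcal/mol to -0.4 kcal/mol as the span of eight in ten; this step belongs to those counted and lies within that span. Should a further step of the class come up, to get the barrier in the conductor-like model of toluene, take 1.1 kcal/mol off the one in the gas phase, plus or minus 0.9 kcal/mol, the span's greatest distance from the median; the margin is as wide as the shift scatters in the class and says nothing of a model's accuracy; the margin of this class is larger than half of its median shift (0.9 kcal/mol against 1.1 kcal/mol): in eight of ten counted steps the barrier shifts the same way, by -2.0 kcal/mol at one end and -0.4 kcal/mol at the other. On the present step 39.5 kcal/mol less 1.1 kcal/mol comes out at 38.4 kcal/mol; computed in the conductor-like model of toluene, the barrier is 38.5 kcal/mol, and that leaves 0.1 kcal/mol, inside the margin; with nothing taken off the gap would be 1.0 kcal/mol.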